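`CC/[N:8]=[CH:1]/[CH:2]=[C:9](/C)[O:6][SiH:4](C)C`

We change one group and nothing else: the ethyl group on N8 becomes a difluoromethyl group. Let us write the ethyl member on the board as `CC/[N:8]=[CH:1]/[CH:2]=[C:9](/C)[O:6][SiH:4](C)C>>CC[N:8](/[CH:1]=[CH:2]\[C:9](C)=[O:6])[SiH:4](C)C`, and beside it the difluoromethyl member as `C/[C:9](=[CH:2]/[CH:1]=[N:8]/C(F)F)[O:6][SiH:4](C)C>>C[C:9](/[CH:2]=[CH:1]\[N:8](C(F)F)[SiH:4](C)C)=[O:6]`. The step is the same in both drawings. The dimethylsilyl group moves from oxygen to nitrogen along the chain that runs from O6 through C9, C2 and C1 to N8. O6-Si4 breaks and N8-Si4 forms. C1-C2 and C9-O6 each rise to a double bond, while N8-C1 and C2-C9 each drop to a single bond.

Where does the change sit? N8 is an atom that gains a bond, and the varied group is attached directly to it, so the change stands on a reacting atom itself. The group stays on N8 throughout, and O6, at the other end of the chain, carries the same neighbours in both members.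

That leaves us with three open questions. How high is the barrier in each member? How far has each of the two bonds at Si4 come at each transition state? And where does each step end?

We begin with the energies. The level is ωB97M-V/def2-TZVP//B3LYP-D3(BJ)/def2-SVP in the gas phase and the energies are given in electronic energy, unless something else is named; a barrier is counted from the reactant at its lowest located minimum. Now for the swap on the board: in the calculation, going from the ethyl member to the difluoromethyl member raises the barrier in electronic energy above the reactant at its lowest located minimum at ωB97M-V/def2-TZVP//B3LYP-D3(BJ)/def2-SVP in the gas phase by 2.2 kcal/mol, from 2.5 kcal/mol to 4.7 kcal/mol.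

Next we look at the two transition states, one at a time. By bond order is meant the Wiberg bond order in the IAO basis, at B3LYP-D3(BJ)/def2-SVP. The varied group stands on N8, so we take the new bond to N8 and hold it against the old bond to O6. How do N8-Si4 and O6-Si4 compare in the ethyl member? The optimised structure has it that N8-Si4 is further along than O6-Si4 at the transition state of the ethyl member. We ask the same of the structure with the two fluorines in place, and here N8-Si4 is further along than O6-Si4 at the transition state of the difluoromethyl member.

Now we set the two structures side by side, bond by bond: the two members are about the same in the mean share of their change in bond order that the two forming and breaking bonds have made, the share of its change in bond order that N8-Si4 has made, the share of its change in bond order that O6-Si4 has made and the synchronicity, all at the transition state. And where on the path do these saddle points stand? Computed for the pair, the transition state is central in both members.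

Then we go on to the end of the step, where Si4 sits on N8 beside the varied group and C9 carries a double bond to O6. For these two products, the reaction energy in electronic energy between the separate, relaxed molecules of the two sides at ωB97M-V/def2-TZVP//B3LYP-D3(BJ)/def2-SVP in the gas phase for the ethyl member, -1.4 kcal/mol, and that for the difluoromethyl member, -1.1 kcal/mol, are about the same.

Last on the board we put the barriers once more, this time straight from the optimisation of the structures: the barrier in electronic energy above the reactant at its lowest located minimum at B3LYP-D3(BJ)/def2-SVP in the gas phase for the difluoromethyl member, 4.4 kcal/mol, is higher than that for the ethyl member, 2.4 kcal/mol.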